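`C[C:3]([O:6][C@@H:1](Cl)[CH:8]=[CH2:4])=[CH2:9]>>C[C:3](=[O:6])[CH2:9][CH2:4]/[CH:8]=[CH:1]/Cl`

`C[C@H:1]([CH:8]=[CH2:4])[O:6][C:3](C)=[CH2:9]>>C/[CH:1]=[CH:8]/[CH2:4][CH2:9][C:3](C)=[O:6]`

The pair shown is made of two reactions of a single class: from left to right as drawn, a Claisen-type [3,3]-sigmatropic rearrangement of an allyl vinyl or allyl aryl ether, sulfide or amine each time.

In both the chloro member and the methyl member, the same labelled atoms carry the bond changes. The left-hand side of each is an open-chain ether: O6 joins C3, which bears a double bond to C9, to C1, which is bonded to C8, and C8 bears a double bond to C4. The right-hand side of each is an open-chain ketone with its carbonyl group at C3. It has a new bond, C9-C4, and O6-C1 is lost. C3-O6 rises to a double bond and C1-C8 rises to a double bond, while C9-C3 drops to a single bond and C8-C4 drops to a single bond. The one changed group is a chlorine atom in the chloro member and a methyl group in the methyl member. On each side it sits on C1, an atom whose bonds change: on the left-hand side C1 is bonded to O6, and on the right-hand side C1 is an alkene carbon.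

Either member's reaction energy is a difference between the reactant and the product, each at its lowest located minimum: right-hand side less left-hand side; the structures of reactants and products were optimised once, at B3LYP-D3(BJ)/def2-SVP, and their harmonic frequencies come from that level too; neither the level nor the medium changes: each number is a reaction energy at B3LYP-D3(BJ)/def2-SVP in the gas phase; lower means further towards the negative; at 1.0 kcal/mol or less apart, two reaction energies are too close to call; in the free energies the temperature is 298.15 K and each molecule is an ideal gas at 1 atm.

The chloro member's reaction energy in electronic energy amounts to -17.8 kcal/mol, the methyl member's to -20.1 kcal/mol: the methyl member is lower in reaction energy by 2.3 kcal/mol.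

In free energy, -18.6 kcal/mol is computed as the reaction energy of the chloro member, -21.2 kcal/mol as that of the methyl member, so that the methyl member lies 2.6 kcal/mol lower.

The methyl member's reaction energy less the chloro member's equals the energy of an exchange on paper, in which the methyl member's reaction runs forwards and the chloro member's backwards.

Between electronic energy and free energy the shifts in reaction energy are -0.8 kcal/mol for the chloro member, -1.1 kcal/mol for the methyl member; the difference reads -2.3 kcal/mol in electronic energy and -2.6 kcal/mol in free energy and so changes by 0.3 kcal/mol.

The count for this class covers 1,477 pairs built from 1,515 reactions: by size, reaction energies shift by 0.7 kcal/mol in the median and differences change by 0.6 kcal/mol; eight in ten differences change by no more than 1.2 kcal/mol; 1,083 pairs can be ranked in electronic energy, and in free energy the ranking is unchanged in 939, reversed in none and lost, as too close, in 144; this pair was itself counted.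

In the case of one more pair from this class, the difference in free energy can be put equal to the one in electronic energy, a rule that is off by 1.2 kcal/mol or less eight times out of ten; of the 1,083 ranked pairs the ranking survives in 939; one reaction energy alone shifts by 0.7 kcal/mol in the median, more than the 0.6 kcal/mol of a difference but short of double; whether the harmonic treatment is right in itself, these counts do not say.

In this pair the difference changes by 0.3 kcal/mol, within the rule's 1.2 kcal/mol; and the methyl member keeps the lower reaction energy from electronic energy to free energy.

How often such an estimate holds was counted on some computed cases of the class; for further cases it may hold less often.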